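I start from the drawn structures. The first molecule is `C[N+:5](=[CH2:4])[N-:3]C(=O)C(F)(F)F`. The second is `Fc1ccc([C:9]#[CH:2])cc1`. In the first, N5 carries the positive charge and a methyl group, and a double bond joins it to the methylene carbon C4. Next to N5 sits N3, with the negative charge and the trifluoroacetyl group. The reacting chain runs C4, N5, N3, and its two ends are C4 and N3. In the second molecule, C2 is the terminal alkyne carbon and holds a hydrogen. C9 is the internal alkyne carbon and holds the fluorophenyl ring. Those are my four atoms.

Each end of the chain needs one alkyne carbon. That gives two pairings and no third. I write one of them out: `C[N+:5](=[CH2:4])[N-:3]C(=O)C(F)(F)F.Fc1ccc([C:9]#[CH:2])cc1>>C[N:5]1[CH2:4][C:9](c2ccc(F)cc2)=[CH:2][N:3]1C(=O)C(F)(F)F`. Here C4-C9 forms and N3-C2 forms. The ring-bearing carbon ends up bonded to carbon, and this is the substituted carbon at carbon path. Its product is `CN1CC(c2ccc(F)cc2)=CN1C(=O)C(F)(F)F`. Now the other pairing: `C[N+:5](=[CH2:4])[N-:3]C(=O)C(F)(F)F.Fc1ccc([C:9]#[CH:2])cc1>>C[N:5]1[CH2:4][CH:2]=[C:9](c2ccc(F)cc2)[N:3]1C(=O)C(F)(F)F`. Here C4-C2 forms and N3-C9 forms. The ring-bearing carbon ends up bonded to nitrogen, and this is the substituted carbon at nitrogen path. Its product is `C[N:5]1[CH2:4][CH:2]=[C:9](c2ccc(F)cc2)[N:3]1C(=O)C(F)(F)F`. Each product holds a five-membered ring. On either path C4-N5 drops to a single bond. The triple bond between C2 and C9 is drawn double in both products.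

Which pairing should have the lower barrier? The forecaster reasoned from the structures alone that the trifluoroacetyl group would pull charge out of N3. It reasoned that the dipole would then work mainly through its empty orbital, with the largest lobe on C4. The forecaster expected the filled orbital of the alkyne to lean toward C2. The forecaster reasoned that C4 would reach for C2 and that N3 would close onto C9. The forecaster argued that this bond would leave electron deficiency on C9, where the ring could spread it. The forecaster thought that the rival pairing would leave that character on a bare terminal carbon. The forecaster expected that the substituted carbon at nitrogen path would have the lower barrier.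

Unless the sentence names something else, read every energy as electronic energy at ωB97M-V/def2-TZVP on geometries from B3LYP-D3(BJ)/def2-SVP in the gas phase and every barrier as measured from the separated molecules. As to the two barriers, the blind forecast that the substituted carbon at nitrogen path would have the lower barrier does not hold: the barrier in electronic energy above the separated molecules at ωB97M-V/def2-TZVP//B3LYP-D3(BJ)/def2-SVP in the gas phase on the substituted carbon at nitrogen path, 12.1 kcal/mol, and that on the substituted carbon at carbon path, 11.9 kcal/mol, are about the same.

I turn now to the saddle points, where I will need charges too. By bond order is meant the Wiberg bond order in the IAO basis, by charge the IAO charge, at B3LYP-D3(BJ)/def2-SVP. What do the two new bonds look like on the substituted carbon at carbon path? The optimised structure has lengths of 2.17 Å for C4-C9 and 2.30 Å for N3-C2 at the transition state of the substituted carbon at carbon path. I note those two lengths and move on. The substituted carbon at nitrogen path is next. Its optimised structure has lengths of 2.08 Å for C4-C2 and 2.71 Å for N3-C9 at the transition state of the substituted carbon at nitrogen path. On this path the calculation settles one question of progress. C4-C2 is further along than N3-C9 at the transition state of the substituted carbon at nitrogen path. And where do the two saddle points stand along their paths? The transition state is early in both paths.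

Now I go back to the barriers and commit to a comparison. The barrier in electronic energy above the separated molecules at ωB97M-V/def2-TZVP//B3LYP-D3(BJ)/def2-SVP in the gas phase of the substituted carbon at carbon path and that of the substituted carbon at nitrogen path lie 0.2 kcal/mol apart, which counts as about the same. What do I write down for the pair? The substituted carbon at carbon path and the substituted carbon at nitrogen path lie too close to name a winner.

What differs between the two transition states, then? I begin with the carbon end of the chain. The charge on C4 at the transition state of the substituted carbon at nitrogen path, -0.12 e, is more positive than that at the transition state of the substituted carbon at carbon path, -0.15 e. The nitrogen end is next. The charge on N3 at the transition state of the substituted carbon at nitrogen path, -0.36 e, is more negative than that at the transition state of the substituted carbon at carbon path, -0.30 e. Now I read the two alkyne carbons, one path at a time. The substituted carbon at nitrogen path shows a charge of -0.24 e on C2 at the transition state of the substituted carbon at nitrogen path and a charge of 0.04 e on C9. The substituted carbon at carbon path shows a charge of -0.17 e on C2 at the transition state of the substituted carbon at carbon path and a charge of -0.07 e on C9.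

The two products remain to compare. The reaction energy in electronic energy between the separate, relaxed molecules of the two sides at ωB97M-V/def2-TZVP//B3LYP-D3(BJ)/def2-SVP in the gas phase on the substituted carbon at nitrogen path, -58.3 kcal/mol, and that on the substituted carbon at carbon path, -58.2 kcal/mol, are about the same. One more pair of barriers stays to be read. The barrier in electronic energy above the separated molecules at B3LYP-D3(BJ)/def2-SVP in the gas phase on the substituted carbon at nitrogen path, 4.5 kcal/mol, is lower than that on the substituted carbon at carbon path, 7.6 kcal/mol.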